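How high is the barrier of the step `c1ccc([CH:8]=[N+:7]=[N-:4])cc1.C/[CH:6]=[CH:5]\C=O>>C[C@H:6]1[C@H:8](c2ccccc2)[N:7]=[N:4][C@H:5]1C=O`, and what does its transition state look like?

The forecaster pictured C8 of the diazo group reaching for C6 of the alkene. The step drawn here, read from left to right, is a 1,3-dipolar cycloaddition of a diazo compound to an alkene. Partner A is `[N-:4]=[N+:7]=[CH:8]c1ccccc1`, which bears N4, N7 and C8, and partner B is `C/[CH:6]=[CH:5]\C=O`, which bears C5 and C6. C8 carries the phenyl group, C5 carries the aldehyde group and C6 carries a methyl group. C8-C6 and N4-C5 are the two new bonds, and they close a five-membered ring of C5, C6, C8, N7 and N4. C6-C5 drops to a single bond. C8-N7 drops to a single bond as well.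

The forecaster reasoned that the phenyl ring should enhance a nucleophilic charge on C8. C6 was expected to be electrophilic because the conjugated aldehyde would draw charge out of it. N4-C5 was expected to lag, since it would join the weaker electrophilic nitrogen end to the carbon bearing the aldehyde. The forecaster concluded that C8-C6 should be clearly shorter than N4-C5 at the saddle point. The forecaster argued that an aryl diazo compound should be reactive and that the aldehyde should lower the acceptor orbital of the alkene. That would make the orbital gap small. The methyl group on C6 and some lost conjugation were expected to work against this. The forecaster inferred a figure for the barrier from this balance. The forecaster concluded that the transition state should be early, because both forming bonds would still be long and the ring would still be open.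

The optimised saddle point has a single imaginary frequency of 409i cm-1. C8-C6 makes up 68% of the stretching of the two forming bonds in the imaginary mode, and N4-C5 makes up 32% of the stretching of the two forming bonds in the imaginary mode.

Its geometry has C8-C6 measuring 2.10 Å at the transition state. The forecast of 2.22 Å for C8-C6 was 0.12 Å too long, which counts as a hit. For comparison, the path ends with C8-C6 measuring 1.54 Å at the product end of the path. The other forming bond shows N4-C5 measuring 2.38 Å at the transition state. The forecast of 2.65 Å for N4-C5 was 0.27 Å too long. Its end point is N4-C5 measuring 1.52 Å at the product end of the path.

On the bonding, the charges are IAO charges and the bond orders are of Wiberg's kind, in the IAO basis, at B3LYP-D3(BJ)/def2-SVP. The saddle point has C8-C6 with a bond order of 0.43 at the transition state and N4-C5 with a bond order of 0.25. The bonds already present show C8-N7 with a bond order of 1.19, C6-C5 with a bond order of 1.43 and N4-N7 with a bond order of 2.32. At the transition state, N4-C5 is less advanced than C8-C6. C8-C6 has covered 45% of the way to its product bond order at the transition state, and N4-C5 has covered 27% of the way to its product bond order. On average the two forming bonds stand at 36% of their change in bond order. As for the place of the saddle point on the path, the blind forecast that the transition state would be early holds: this is an early transition state. Along the path the bonds change in one stage.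

Between the partners, partner A has given up 0.16 e of charge at the transition state, and partner B has taken up 0.16 e of charge at the transition state. On the frontier orbitals, the gap from the HOMO of partner A to the LUMO of partner B at B3LYP-D3(BJ)/def2-SVP, 3.7 eV, is smaller than the gap from the HOMO of partner B to the LUMO of partner A at B3LYP-D3(BJ)/def2-SVP, 5.2 eV.

Now the energies. The level is ωB97M-V/def2-TZVP//B3LYP-D3(BJ)/def2-SVP in the gas phase, the energies are given in electronic energy and a barrier is counted from the separated molecules, unless something else is named. Between the two sides of the step the calculation finds a -32.4 kcal/mol reaction energy between the separate, relaxed molecules of the two sides, in electronic energy at ωB97M-V/def2-TZVP//B3LYP-D3(BJ)/def2-SVP in the gas phase. A first figure for the climb is an 8.1 kcal/mol barrier above the separated molecules, in electronic energy at B3LYP-D3(BJ)/def2-SVP in the gas phase. Its parts are these: the 19.3 kcal/mol of electronic energy to distort partner A, the 9.3 kcal/mol of electronic energy to distort partner B and the electronic interaction energy of -20.5 kcal/mol between them add up to the barrier of 8.1 kcal/mol in electronic energy above the separated molecules at B3LYP-D3(BJ)/def2-SVP in the gas phase. The reference figure for the climb is a 10.8 kcal/mol barrier above the separated molecules, in electronic energy at ωB97M-V/def2-TZVP//B3LYP-D3(BJ)/def2-SVP in the gas phase. The blind forecast of 11.5 kcal/mol for the barrier in electronic energy above the separated molecules at ωB97M-V/def2-TZVP//B3LYP-D3(BJ)/def2-SVP in the gas phase was 0.7 kcal/mol too high, which counts as a hit.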